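`[CH:9]#[N+:5][CH2-:7].COc1ccccc1[C:3]#[C:4]C>>COc1ccccc1[C:3]1=[C:4](C)[CH2:7][N:5]=[CH:9]1`

`C[C:9]#[N+:5][CH2-:7].COc1ccccc1[C:3]#[C:4]C>>COc1ccccc1[C:3]1=[C:4](C)[CH2:7][N:5]=[C:9]1C`

Each of the two reactions drawn here, read from left to right, is a 1,3-dipolar cycloaddition of a nitrile ylide to an alkyne.

Both reactions use the same alkyne. Its C3-C4 triple bond carries a benzene ring on C3 and a methyl group on C4, and that benzene ring bears a methoxy group on the carbon next to the one bonded to C3. Both also use the same reacting unit in the ylide: C9 is triply bonded to N5, which has a formal positive charge, and N5 is singly bonded to C7, a methylene end with a formal negative charge.

In the hydrogen member and the methyl member the same two bonds form, C9-C3 and C7-C4, and neither drawing shows a bond breaking. C3-C4 is drawn as a double bond in the product, and the carbon-nitrogen triple bond of the ylide is drawn there as a double bond.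

The one group that is changed stands directly on C9, a reacting atom and one end of the new bond C9-C3. The hydrogen member has a hydrogen atom on C9; the methyl member has a methyl group there.

Each product is a neutral five-membered ring containing one nitrogen atom. Going round the ring, the atoms run C3, C4, C7, N5, C9, and each keeps its drawn substituents: the methoxy-bearing benzene ring on C3, the methyl group on C4 and the changed group on C9.

Every barrier below is an electronic energy at B3LYP-D3(BJ)/def2-SVP; the zero of both barriers is the separated molecules; one set of geometries, from the gas phase, serves both media; no lower barrier is named where the two lie within 1.0 kcal/mol.

The hydrogen member comes to a barrier of 9.2 kcal/mol in the gas phase, the methyl member to one of 5.9 kcal/mol; the methyl member's is the lower by 3.3 kcal/mol.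

In a conductor-like polarizable continuum model of toluene the calculation gives 10.5 kcal/mol for the hydrogen member and 6.9 kcal/mol for the methyl member; the gap is 3.6 kcal/mol, and the lower barrier is the methyl member's.

Between the gas phase and the conductor-like model of toluene the two barriers move by +1.3 kcal/mol (the hydrogen member) and +1.0 kcal/mol (the methyl member); taken as the methyl member's barrier less the hydrogen member's, the gap is -3.3 kcal/mol in the gas phase and -3.6 kcal/mol in the conductor-like model of toluene, a move of 0.3 kcal/mol.

Among 136 counted pairs that 153 reactions of the class form, the same change of medium moves a barrier by 1.0 kcal/mol in the median and a pair's gap by 0.3 kcal/mol, sizes without sign; eight of ten gaps move by 0.5 kcal/mol or less; where the gap is called in the gas phase, in 99 pairs, the order holds in the conductor-like model of toluene in 94, turns in none and is too close to call in 5; the count takes in this pair too.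

Should a further pair of this class come up, the gap in the gas phase stands for the gap in the conductor-like model of toluene, give or take 0.5 kcal/mol in eight cases of ten; against a gap's 0.3 kcal/mol, a barrier's own median move is 1.0 kcal/mol: twice as much or more; how true the continuum model is lies outside these numbers.

Here the gap moves by 0.3 kcal/mol, which is within the allowance of 0.5 kcal/mol; the order of the two holds, with the methyl member the lower in the gas phase as in the conductor-like model of toluene.

How often such an estimate holds was counted on some computed cases of the class; for further cases it may hold less often.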